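Problem: for the fragmentation `C[C:8](C)([NH:4][CH2:3][CH2:2]N)[CH3:9]>>C[C:8](C)=[NH:4].N[CH:2]=[CH2:3].[CH4:9]`, how high is the barrier, and what is the reaction energy? The convention for the answer is this: unless something else is named, an energy here is an electronic energy at B3LYP-D3/TZVP in the gas phase, and a barrier is counted from the reactant as the data set optimised it on its own. The energies are the RGD1 data set's own, at B3LYP-D3/TZVP; the set assigned the saddle point to this reaction with a trained classifier and reports no path followed from it at a DFT level; bond orders and charges are ours, at B3LYP-D3(BJ)/def2-SVP on the data set's geometries.

Solution. The structures come before any number. The reactant `C[C:8](C)([CH3:9])[NH:4][CH2:3][CH2:2]N` carries a tert-butyl group on N4, and N4 is joined through the methylene carbon C3 to C2, which bears the primary amino group and the hydrogen H2. The products are three molecules: the imine `C[C:8](C)=[NH:4]`, the enamine `[CH2:3]=[CH:2]N` and methane, `[CH4:9]`. Setting the two sides next to each other gives the list of changes. C2-H2 breaks, C3-N4 breaks and C8-C9 breaks, while C9-H2 forms. C3-C2 rises to a double bond, and C8-N4 rises to a double bond. The six reacting atoms H2, C2, C3, N4, C8 and C9 form a ring at the transition state, so one saddle point has to carry all six changes.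

What remains to be decided is the height of the barrier and the position of H2 between its two carbons. The forecaster reasoned that the amino group on C2 should weaken the bond to H2 somewhat, and that the lone pair on N4 and the methyl groups on C8 should help the imine to form. Against this, the forecaster argued that two single bonds between heavy atoms would have to be cleaved in one motion. It reasoned that a methyl carbon should be a poor acceptor for a hydrogen, with no low-lying orbital to take it up. From these points one would expect a very high barrier, above what pericyclic reactions usually need. For the hydrogen, the forecaster pictured a position roughly in the middle between C2 and C9, and it expected the forming bond to the methyl carbon to be slightly the longer of the two.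

For the climb, the calculation gives a barrier in electronic energy at B3LYP-D3/TZVP in the gas phase (above the reactant as the data set optimised it on its own) that comes to 88.8 kcal/mol. On the height: the blind forecast of 76.0 kcal/mol for the barrier in electronic energy at B3LYP-D3/TZVP in the gas phase (above the reactant as the data set optimised it on its own) was 12.8 kcal/mol too low.

Next comes the hydrogen. At the saddle point the calculation gives lengths of 1.36 Å for C9-H2 and 1.45 Å for C2-H2 and 1.56 Å for C3-N4 and 2.61 Å for C8-C9 at the transition state. On the forming bond: the forecast of 1.45 Å for C9-H2 was 0.09 Å too long, which counts as a hit. On the breaking bond: the forecast of 1.38 Å for C2-H2 was 0.07 Å too short, which counts as a hit. Even so, the guess that the forming bond would be the longer of the two did not hold: C9-H2 is the shorter.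

How far have the heavy-atom bonds changed in this one picture? A word on terms: by bond order is meant the Wiberg bond order in the IAO basis, by charge the IAO charge, at B3LYP-D3(BJ)/def2-SVP on the data set's geometries. For the two bonds to hydrogen, C9-H2 has made 54% of its change in bond order at the transition state, and C2-H2 has made 56% of its change in bond order. For the two bonds between heavy atoms, C8-C9 has made 78% of its change in bond order, and C3-N4 has made 17% of its change in bond order. The comparison of these two is plain: the bond order of C3-N4 at the transition state, 0.85, is larger than that of C8-C9, 0.22. The departing methyl carbon carries -0.60 e on C9 at the transition state, next to 0.19 e on C8. The imine bond shows a bond order of 1.45 for C8-N4, and the enamine bond a bond order of 1.09 for C3-C2. Over the whole ring the calculation gives a synchronicity of 0.78 at the transition state, and the saddle point is central.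

The last question is the balance between the two sides. The calculation gives a 19.4 kcal/mol reaction energy in electronic energy at B3LYP-D3/TZVP in the gas phase (between the molecules of the two sides, each as the data set optimised it on its own). For the way back, the three products face a reverse barrier in electronic energy at B3LYP-D3/TZVP in the gas phase (above the separate products, each as the data set optimised it on its own) that comes to 69.4 kcal/mol.

Answer: a barrier of 88.8 kcal/mol in electronic energy at B3LYP-D3/TZVP in the gas phase (above the reactant as the data set optimised it on its own); a reaction energy of 19.4 kcal/mol in electronic energy at B3LYP-D3/TZVP in the gas phase (between the molecules of the two sides, each as the data set optimised it on its own).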